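The nitrone `CC(=O)/[CH:5]=[N+:2](/C)[O-:3]` carries an acetyl group on C5, joined through its carbonyl carbon, so any bond made at C5 forms right beside that group. A methyl group sits on N2, the atom between C5 and O3, and O3 bears the formal negative charge. The partner, propyne `C[C:9]#[CH:1]`, has a methyl group on C9, while C1 carries a hydrogen.

Which alkyne carbon goes to which end of the nitrone? Two pairings are open. On the substituted carbon at carbon path C5-C9 and O3-C1 form, and the product is `CC(=O)[C@H:5]1[C:9](C)=[CH:1][O:3][N:2]1C`. On the substituted carbon at oxygen path C5-C1 and O3-C9 form, and the product is `CC(=O)[C@@H:5]1[CH:1]=[C:9](C)[O:3][N:2]1C`. Each pairing closes a ring of five atoms. In each, C5-N2 drops to a single bond and the triple bond C9-C1 becomes a double bond. The new rings differ in the neighbours of C9: it is bonded to C5 in the product of the first pairing and to O3 in the product of the second.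

What could be foreseen from the drawings alone? The forecaster reasoned that the acetyl group would lower the empty orbital of the nitrone. It reasoned that the methyl group would raise the filled orbital of the alkyne a little. The forecaster thought that these two orbitals would make the main contact. It expected the large lobes to sit on C5 and C1, and that match would join C5 to C1 and O3 to C9. The forecaster also reasoned that the methyl group on C9 would come too close to the acetyl group on C5 in the other pairing. The forecaster expected that the substituted carbon at oxygen path would have the lower barrier. The forecaster guessed a definite size for the gap between the two barriers.

Barriers are counted from the separated molecules; unless something else is named they are given in electronic energy, in the gas phase, at ωB97M-V/def2-TZVP//B3LYP-D3(BJ)/def2-SVP. The blind forecast that the substituted carbon at oxygen path would have the lower barrier holds: the barrier in electronic energy above the separated molecules at ωB97M-V/def2-TZVP//B3LYP-D3(BJ)/def2-SVP in the gas phase on the substituted carbon at carbon path, 13.6 kcal/mol, is higher than that on the substituted carbon at oxygen path, 11.9 kcal/mol. As for the size of the gap, the blind forecast of 2.0 kcal/mol for the gap by which the substituted carbon at oxygen path would lie below the other, both barriers taken in electronic energy above the separated molecules at ωB97M-V/def2-TZVP//B3LYP-D3(BJ)/def2-SVP in the gas phase, came out 0.3 kcal/mol too large, which counts as a hit.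

How far have the new bonds come at each saddle point? The bond orders are of Wiberg's kind, in the IAO basis and the charges are IAO charges, at B3LYP-D3(BJ)/def2-SVP. In the optimised structures, C5-C9 stands at 32% of its change in bond order at the transition state of the substituted carbon at carbon path, and O3-C1 stands at 34% of its change in bond order. O3-C1 and C5-C9 are about equally far along at the transition state of the substituted carbon at carbon path. In the rival structure, C5-C1 stands at 35% of its change in bond order at the transition state of the substituted carbon at oxygen path, and O3-C9 stands at 29% of its change in bond order. The transition state is early in both paths.

What separates the two paths in energy? The barrier in electronic energy above the separated molecules at ωB97M-V/def2-TZVP//B3LYP-D3(BJ)/def2-SVP in the gas phase of the substituted carbon at oxygen path lies 1.7 kcal/mol below that of the substituted carbon at carbon path. The substituted carbon at oxygen path is favoured over the substituted carbon at carbon path, of the paths computed. With the rings closed, the reaction energy in electronic energy between the separate, relaxed molecules of the two sides at ωB97M-V/def2-TZVP//B3LYP-D3(BJ)/def2-SVP in the gas phase on the substituted carbon at oxygen path, -51.2 kcal/mol, is lower than that on the substituted carbon at carbon path, -48.2 kcal/mol.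

Now the charges at the two saddle points, atom by atom. At the nitrone carbon, the charge on C5 at the transition state of the substituted carbon at carbon path, -0.09 e, and that at the transition state of the substituted carbon at oxygen path, -0.08 e, are about the same. At the oxygen end of the nitrone, the charge on O3 at the transition state of the substituted carbon at oxygen path, -0.43 e, is more negative than that at the transition state of the substituted carbon at carbon path, -0.40 e. The two alkyne carbons appear as C9 with a charge of -0.06 e at the transition state of the substituted carbon at carbon path and C1 with a charge of -0.16 e. In the rival structure they appear as C1 with a charge of -0.27 e at the transition state of the substituted carbon at oxygen path and C9 with a charge of 0.04 e.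

One more pair of barriers remains, and here the barrier in electronic energy above the separated molecules at B3LYP-D3(BJ)/def2-SVP in the gas phase on the substituted carbon at carbon path, 9.5 kcal/mol, and that on the substituted carbon at oxygen path, 8.6 kcal/mol, are about the same.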